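Two bonds have to be made in the reaction `[CH:3]#[N+:5][NH-:9].CC(=O)N(C)[CH:4]=[CH2:1]>>CC(=O)N(C)[C@H:4]1[NH:9][N:5]=[CH:3][CH2:1]1`: C3-C1 and N9-C4. No bond breaks outright; C1-C4 drops to a single bond and C3-N5 drops to a double bond. One reactant, `[CH:3]#[N+:5][NH-:9]`, is the parent nitrile imine, a chain of three heavy atoms. C3 carries one hydrogen and a triple bond to N5; N5 bears a positive formal charge, and N9, joined to N5 by a single bond, bears a negative formal charge and one hydrogen. The two ends of this chain, C3 and N9, are the atoms that take on new neighbours, while N5 in the middle acquires none. The other reactant, `[CH2:1]=[CH:4]N(C)C(C)=O`, carries a vinyl group on the nitrogen of an acetamide: C4 is bonded to that nitrogen, which also holds a methyl group and the acetyl group, and C1 is the unsubstituted methylene end. Two pairings of the ends are possible, and the product as drawn takes one of them: C3 goes to the methylene end C1, and N9 goes to the substituted carbon C4. That product, `CC(=O)N(C)[C@@H:4]1[CH2:1][CH:3]=[N:5][NH:9]1`, is a pyrazoline, a five-membered ring of C4, N9, N5, C3 and C1 with no formal charges left. The amide nitrogen stays on C4, now a stereocentre with one hydrogen. N9 keeps its hydrogen, C1 is a ring methylene, and C3, still with its hydrogen, is joined to N5 by the double bond of the ring. At the saddle point the reacting atoms form a ring of five atoms. How high is the barrier to reach it?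

Each number in a solvent rests on single points at the gas-phase geometries, in electronic energy at B3LYP-D3(BJ)/def2-SVP, and is set against the gas phase; the barrier is counted from the complex of the two partners; up to 0.5 kcal/mol counts as about the same. For this cycloaddition the calculation finds a barrier of 8.9 kcal/mol in the gas phase. Both C3-C1 and N9-C4 form in the same step. With the conductor-like model, acetonitrile raises the barrier by 1.3 kcal/mol; toluene raises it by 0.7 kcal/mol. With SMD, acetonitrile raises the barrier by 0.9 kcal/mol; toluene raises it by 0.3 kcal/mol: the second counts as about the same as in the gas phase. Which of the two continuum models is used, the conductor-like one or SMD, moves the barrier by no more than 0.5 kcal/mol for either solvent. The charges are IAO charges. The labelled atoms are C3, N5 and N9 of the nitrile imine chain and the vinyl carbons C1 and C4; at them C3-C1 and N9-C4 form, C1-C4 drops to a single bond and C3-N5 drops to a double bond. Signs aside, the labelled atoms bear 0.19 e less charge at the transition state than at the reactant end of the path. Take 100 steps computed alike whose labelled atoms bear over 0.10 e less charge, signs aside, at the transition state: acetonitrile in the conductor-like model lowers the barrier in 31 of them, leaves it about the same in 36 and raises it in 33; this step is among the 33 with the higher barrier; in SMD acetonitrile raises this step's barrier.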